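Question: for the addition of `CCC` across the ring double bond of `CC1=C(C)N1`, how high is the barrier, and what does the transition state look like?

The forecaster could see the drawn structures, the list of bonds that change, and the method that was going to be used. It could see no energy, no length and no bond order. The labelled reaction is `C[C:9]1=[C:2](C)N1.C[CH2:5]C>>C[C:9]1([CH:5](C)C)N[CH:2]1C`. As drawn, one molecule is a chain of three carbon atoms whose middle carbon, C5, bears H5. The other is a ring of two carbon atoms and one nitrogen atom, with a methyl group on each ring carbon. In the product `C[CH:5](C)[C:9]1(C)N[CH:2]1C` the bond C2-H5 forms, the bond C9-C5 forms, and the bond C5-H5 breaks. The bond C9-C2 drops to a single bond. For what comes below, partner A is `C[CH2:5]C`, which bears C5 and H5, and partner B is `C[C:9]1=[C:2](C)N1`, which bears C2 and C9. At the transition state the reacting atoms C2, H5, C5 and C9 form a ring of four atoms.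

The forecaster reasoned that an addition through four centres would be intrinsically difficult, because the hydrogen would have to migrate while the new carbon-carbon bond was only partly made. It thought that the orbitals involved would overlap poorly in such an array. The forecaster argued that the small unsaturated ring should be destabilised, so that turning its double bond into single bonds should release much energy and ease the step. It reasoned that the methyl groups on the ring carbons would steady any partial positive character there, and that the secondary carbon would tolerate partial positive or radical character. Against this, the forecaster judged that the bond to be broken would be strong and unpolarised, and that the two carbon centres to be joined would each carry methyl groups, which should add to the cost. The forecaster concluded that the barrier should be high without being extreme. It pictured a saddle point where the bond to hydrogen would be clearly stretched and the new carbon-carbon bond would still be long, and it guessed a position midway between the two ends.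

Now the calculation, starting with geometry. In partner A the optimised structures have C5-H5 measuring 1.10 Å at the reactant end of the path and C5-H5 measuring 1.33 Å at the transition state. On this bond, the forecast of 1.40 Å for C5-H5 is 0.07 Å longer than the calculated value and counts as a hit. The hydrogen's new contact appears as C2-H5 measuring 1.46 Å. The carbon-carbon contact comes out as C9-C5 measuring 2.39 Å, against C9-C5 measuring 1.54 Å at the product end of the path. The blind forecast of 2.25 Å for C9-C5 at the transition state is 0.14 Å shorter than the calculated value and counts as a hit.

How far have the bonds come at that geometry? A convention is needed: the bond orders are of Wiberg's kind, in the IAO basis and the charges are IAO charges, at B3LYP-D3(BJ)/def2-SVP. By that count, C5-H5 stands at 52% of its change in bond order at the transition state, and C2-H5 stands at 42% of its change in bond order. For the third bond, C9-C5 stands at 26% of its change in bond order. Over the set, the three forming and breaking bonds have made 40% of their change in bond order on average. As to where the saddle point lies along the path, the blind forecast that the transition state would be central holds: the saddle point is central.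

The energies remain, and they too need a convention: unless something else is named, an energy here is an electronic energy at M06-2X/def2-TZVP on geometries from B3LYP-D3(BJ)/def2-SVP in the gas phase, and a barrier is counted from the complex of the two partners. The step ends with a reaction energy of -53.3 kcal/mol in electronic energy between the minima at the two ends of the path at M06-2X/def2-TZVP//B3LYP-D3(BJ)/def2-SVP in the gas phase. Splitting the climb between the two molecules, the 21.7 kcal/mol of electronic energy to distort partner A, the 44.3 kcal/mol of electronic energy to distort partner B and the electronic interaction energy of -3.2 kcal/mol between them add up to the barrier of 62.8 kcal/mol in electronic energy above the separated molecules at B3LYP-D3(BJ)/def2-SVP in the gas phase. The answer to the question of height is a barrier of 74.2 kcal/mol in electronic energy above the complex of the two partners at M06-2X/def2-TZVP//B3LYP-D3(BJ)/def2-SVP in the gas phase. Set against it, the blind forecast of 42.0 kcal/mol for the barrier in electronic energy above the complex of the two partners at M06-2X/def2-TZVP//B3LYP-D3(BJ)/def2-SVP in the gas phase lies 32.2 kcal/mol under the calculated value.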